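`COc1cccc([N@@+:7](C)([CH2:9][C:8]#[CH:1])[O-:6])c1>>COc1cccc([N:7](C)[O:6][CH:1]=[C:8]=[CH2:9])c1`

`C[N@+:7](c1ccco1)([CH2:9][C:8]#[CH:1])[O-:6]>>C[N:7](c1ccco1)[O:6][CH:1]=[C:8]=[CH2:9]`

The two reactions shown share their class: either one, taken from left to right as drawn, is a [2,3] shift of propargylamine N-oxides to O-allenyl hydroxylamines.

The single change between the two structures is the group on N7: a 3-methoxyphenyl ring in the 3-methoxyphenyl member, a 2-furyl ring in the 2-furyl member. On the left-hand side of each reaction stands the neutral oxide, with a formally positive N7 carrying a formally negative O6 and a propargyl chain attached through C9, in which C1 is the terminal alkyne carbon. On the right-hand side stands the hydroxylamine, with a neutral N7 and an allenyl chain on O6, attached through C1. The bond changes are shared by both members. C1-O6 is the new bond, and C9-N7 is lost. C1-C8 is drawn triple on the left and double on the right, and C8-C9 rises to a double bond. On both sides of each reaction, the changed group sits directly on N7, an atom whose bonds change, and it is bonded there through a ring carbon. The methoxy group of the 3-methoxyphenyl member sits further off, at the meta position of the ring. In the 2-furyl member, the ring carbon on N7 is next to the ring oxygen.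

Right-hand side less left-hand side, taken between the reactant and the product, each at its lowest located minimum: that is either member's reaction energy; reaction energies are ranked with their signs, the more negative being the lower, and not ranked at 1.0 kcal/mol or less apart; the same structures, optimised at B3LYP-D3(BJ)/def2-SVP, are used for both kinds of energy, and the harmonic frequencies come from that level; neither the level nor the medium changes: each number is a reaction energy at B3LYP-D3(BJ)/def2-SVP in the gas phase; a molecule's zero-point-corrected energy takes in, beside the electronic energy, the energy that its harmonic vibrations keep at absolute zero.

The 3-methoxyphenyl member has a reaction energy of -26.0 kcal/mol in electronic energy, the 2-furyl member one of -27.4 kcal/mol; the 2-furyl member's reaction energy is the lower of the two, by 1.4 kcal/mol.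

The reaction energies in the zero-point-corrected energy are -26.5 kcal/mol (the 3-methoxyphenyl member) and -28.0 kcal/mol (the 2-furyl member): the 2-furyl member is lower in reaction energy by 1.5 kcal/mol.

The difference, the 2-furyl member's reaction energy less the 3-methoxyphenyl member's, is what a formal exchange would cost or give: the 2-furyl member's reaction forwards together with the 3-methoxyphenyl member's backwards.

On going from electronic energy to the zero-point-corrected energy the reaction energy of the 3-methoxyphenyl member shifts by -0.5 kcal/mol, the one of the 2-furyl member by -0.6 kcal/mol; the difference between the two changes by 0.1 kcal/mol, from -1.4 kcal/mol to -1.5 kcal/mol.

For this class the count runs over 46 pairs, which draw on 36 reactions: a pair's difference changes by a median of 0.1 kcal/mol, against 0.7 kcal/mol for a reaction energy alone, both as sizes; in eight pairs out of ten the change is 0.1 kcal/mol or less; of 25 pairs with a lower member in electronic energy, that member is still the lower in the zero-point-corrected energy in 23, the other one in none, and the call is too close in 2; the pairs counted for the class include this pair.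

Given a further pair from this class, estimate the difference in the zero-point-corrected energy by the one in electronic energy; eight times out of ten the two lie within 0.1 kcal/mol; the lower member stays the lower in 23 of 25 pairs that can be ranked; for a single reaction energy the median shift is 0.7 kcal/mol: at least twice a difference's 0.1 kcal/mol; the accuracy of the harmonic treatment is not what these counts test.

Held against that rule, this pair's difference changes by 0.1 kcal/mol, within the rule's 0.1 kcal/mol; and the 2-furyl member keeps the lower reaction energy from electronic energy to the zero-point-corrected energy.

How often such an estimate holds was counted on some computed cases of the class; for further cases it may hold less often.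

On the same geometries the more reliable ωB97M-V/def2-TZVP gives electronic reaction energies of -19.0 kcal/mol for the 3-methoxyphenyl member and -20.2 kcal/mol for the 2-furyl member.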